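`FC(F)[C:9]#[N+:4][S-:7].C[C:5](C)=[CH:6]c1ncco1`

One position varies: the group on C9, and four groups are tried there, difluoromethyl, cyanomethyl, hydrogen and methyl. Everything else stays the same. Written out once, for the difluoromethyl member: `FC(F)[C:9]#[N+:4][S-:7].C[C:5](C)=[CH:6]c1ncco1>>C[C:5]1(C)[C:9](C(F)F)=[N:4][S:7][C@@H:6]1c1ncco1`.

The varied partner is a chain of three atoms, C9, N4 and S7, drawn with a triple bond C9-N4, a formal plus on N4 and a formal minus on S7; for the hydrogen member that is `C#[N+][S-]`, for the methyl member `CC#[N+][S-]`. The other partner, `C[C:5](C)=[CH:6]c1ncco1`, is common to all four. Its double bond joins C5, which bears two methyl groups, to C6, which bears one hydrogen and a ring. That ring is drawn with five atoms, one oxygen and one nitrogen among them, and none of its bonds stand among those that change.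

Two bonds form: C9-C5 and S7-C6. C9-N4 drops to a double bond, and C5-C6 drops to a single bond. Nothing breaks outright. Reading a product such as `CC1(C)C=NS[C@@H]1c1ncco1`, I find a new ring of five atoms, with sulfur bonded to nitrogen and a carbon-nitrogen double bond inside it.

What differs sits right on C9, the carbon that takes up the new bond to C5, with N4 between it and S7. The atoms that take up the new bonds are the same in all four members. As drawn, the members sort by what is attached to C9. Hydrogen stands alone, with no carbon there. The other three put a carbon on C9: in methyl it carries three hydrogens, in cyanomethyl two hydrogens and a cyano group, in difluoromethyl one hydrogen and two fluorines. Cyanomethyl and difluoromethyl pair up, each with something besides hydrogen on that carbon.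

Open questions: how high is the barrier for each group, how long are the forming bonds at the transition state, how is charge spread there, and what goes along with the barrier from member to member?

The level is ωB97M-V/def2-TZVP//B3LYP-D3(BJ)/def2-SVP in the gas phase and the energies are given in electronic energy, unless something else is named; a barrier is counted from the separated molecules. How high is the climb for each group? In the calculation, in rising order of the barrier in electronic energy above the separated molecules at ωB97M-V/def2-TZVP//B3LYP-D3(BJ)/def2-SVP in the gas phase: the difluoromethyl member, 8.9 kcal/mol, and the cyanomethyl member, 9.1 kcal/mol, about the same; the hydrogen member, 11.4 kcal/mol; the methyl member, 13.3 kcal/mol. The series spans a range of 4.4 kcal/mol between the lowest and the highest value of the barrier in electronic energy above the separated molecules at ωB97M-V/def2-TZVP//B3LYP-D3(BJ)/def2-SVP in the gas phase in the series.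

Now the transition states. By bond order is meant the Wiberg bond order in the IAO basis, by charge the IAO charge, at B3LYP-D3(BJ)/def2-SVP. Where do they lie on the path? The transition state is early in all four members.

Take the new carbon-carbon bond in the optimised structures, with C9-C5 measuring 2.22 Å at the transition state of the difluoromethyl member, C9-C5 measuring 2.22 Å at the transition state of the cyanomethyl member and C9-C5 measuring 2.15 Å at the transition state of the hydrogen member. Beside these stands C9-C5 measuring 2.19 Å at the transition state of the methyl member. And the sulfur end, S7-C6? In rising order of the length of S7-C6 at the transition state: the methyl member, 2.79 Å; the cyanomethyl member, 2.88 Å; the difluoromethyl member, 2.92 Å; the hydrogen member, 2.97 Å. Does this distance go along with the barrier?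

Among the four members, in three of the five pairs that differ in both, the lower barrier in electronic energy above the separated molecules at ωB97M-V/def2-TZVP//B3LYP-D3(BJ)/def2-SVP in the gas phase goes with the longer S7-C6 distance at the transition state, in the other two with the shorter: the two do not go one way together.

Charges next, at the sulfur end. The computed values include 0.05 e on S7 at the transition state of the difluoromethyl member, 0.03 e on S7 at the transition state of the cyanomethyl member and 0.01 e on S7 at the transition state of the hydrogen member. Beside these stands 0.02 e on S7 at the transition state of the methyl member. And on C9, the atom that bears the varied group? In rising order of the charge on C9 at the transition state: the hydrogen member, -0.04 e; the difluoromethyl member, 0.04 e; the cyanomethyl member, 0.09 e; the methyl member, 0.12 e. Does this charge go along with the barrier?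

Among the four members, in three of the five pairs that differ in both, the lower barrier in electronic energy above the separated molecules at ωB97M-V/def2-TZVP//B3LYP-D3(BJ)/def2-SVP in the gas phase goes with the more negative charge on C9 at the transition state, in the other two with the more positive: the two do not go one way together.

Now the reaction energies. In rising order of the reaction energy in electronic energy between the separate, relaxed molecules of the two sides at ωB97M-V/def2-TZVP//B3LYP-D3(BJ)/def2-SVP in the gas phase: the difluoromethyl member, -56.3 kcal/mol; the cyanomethyl member, -54.2 kcal/mol; the hydrogen member, -48.2 kcal/mol; the methyl member, -44.6 kcal/mol. Does the reaction energy go along with the barrier here?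

Among the four members, in every pair that differs in both, the lower barrier in electronic energy above the separated molecules at ωB97M-V/def2-TZVP//B3LYP-D3(BJ)/def2-SVP in the gas phase goes with the lower reaction energy between the separate, relaxed molecules of the two sides.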